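What happens in the step `N#C[C:1](=[CH2:3])[CH-:2][N+:6]#[C:8]C1CCC1>>N#C[C:1]1=[CH:2][N:6]=[C:8](C2CCC2)[CH2:3]1`, and how far does its barrier depend on the kind of calculation behind it?

C8-C3 is the bond to be made, and no bond has to be broken: C1-C3 drops to a single bond, C2-C1 rises to a double bond, and C8-N6 goes from triple to double. The step drawn here, read from left to right, is a 1,5-electrocyclisation of a C-vinyl nitrile ylide. The reactant `[CH2:3]=[C:1](C#N)[CH-:2][N+:6]#[C:8]C1CCC1` is an open chain with a negative formal charge on C2 and a positive one on N6. C2 bears one hydrogen and is joined to C1 and N6. C1 bears the cyano group and is doubly bonded to the methylene end C3. At the far end of the chain, C8 is triply bonded to N6 and bears a cyclobutyl group. In the product `N#C[C:1]1=[CH:2][N:6]=[C:8](C2CCC2)[CH2:3]1`, the formal charges are gone and a five-membered ring of C1, C2, N6, C8 and C3 is new. C3 now bears two hydrogens between C1 and C8, while C8 keeps the cyclobutyl group as a ring substituent.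

Both barriers are electronic energies in the gas phase, counted from the reactant at its lowest located minimum, on geometries from B3LYP-D3(BJ)/def2-SVP. This step's barrier reads 13.0 kcal/mol at M06-2X/def2-TZVP and 10.2 kcal/mol at ωB97M-V/def2-TZVP, a move by -2.8 kcal/mol. In its class 145 steps are computed alike, median move -3.0 kcal/mol; eight of ten of those steps lie between -3.4 kcal/mol and -2.6 kcal/mol: this step lies inside that span. What carries over to a next step computed alike is the barrier at M06-2X/def2-TZVP plus the class's median, with an allowance of 0.4 kcal/mol, as an estimate of the barrier at ωB97M-V/def2-TZVP: among the steps counted the allowance covered eight of ten or more. If nothing is added, this step's barrier at M06-2X/def2-TZVP is 2.8 kcal/mol off the one at ωB97M-V/def2-TZVP; counting the median in, the sum is 10.0 kcal/mol, the distance 0.2 kcal/mol: within the allowance. The 145 steps counted do not include this step.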